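Look at the two molecules as drawn, `C[N:1]([CH2:5][OH:7])[N:8]=O` and `C[N:1]([CH2:5][O:7]O)[N:8]=O`. In both, N1 carries a methyl group, the nitroso nitrogen N8 and the methylene carbon C5, and C5 carries O7. What differs? In the hydrogen member O7 ends in a hydrogen, and in the hydroxy member O7 ends in a further oxygen with its own hydrogen. For the hydrogen member you can write the whole change as `C[N:1]([N:8]=O)[CH2:5][OH:7]>>C[N:1]=[CH2:5].O=[N:8][OH:7]`. In both members O7-N8 forms, N1-N8 breaks, C5-O7 breaks and C5-N1 rises to a double bond. At the transition state the reacting atoms form a ring of four atoms. The varied group therefore sits directly on O7, an atom that gains one bond and loses another.

What might you forecast from the drawing alone? The forecaster reasoned that an oxygen neighbour on O7 would withdraw density and leave O7 less willing to attach to N8. It expected the new O7-N8 bond in the hydroxy member's product to be weak, and it reasoned that a weak product bond would give less stabilisation on the way to the saddle. The forecaster judged that a weaker C5-O7 bond in the hydroxy member would count for less than these two effects. The forecaster concluded that the hydrogen member would have the lower barrier and guessed the size of the gap.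

Energies are given in electronic energy at ωB97M-V/def2-TZVP//B3LYP-D3(BJ)/def2-SVP in the gas phase, unless something else is named, and a barrier is counted from the minimum at the reactant end of the path. On the order of the two members, the blind forecast that the hydrogen member would have the lower barrier does not hold: the barrier in electronic energy above the minimum at the reactant end of the path at ωB97M-V/def2-TZVP//B3LYP-D3(BJ)/def2-SVP in the gas phase for the hydroxy member, 62.7 kcal/mol, is lower than that for the hydrogen member, 67.9 kcal/mol. The blind forecast of 4.0 kcal/mol for the gap by which the hydrogen member would lie below the other, both barriers taken in electronic energy above the minimum at the reactant end of the path at ωB97M-V/def2-TZVP//B3LYP-D3(BJ)/def2-SVP in the gas phase, came out 9.2 kcal/mol too large. Going from the hydrogen member to the hydroxy member, the barrier in electronic energy above the minimum at the reactant end of the path at ωB97M-V/def2-TZVP//B3LYP-D3(BJ)/def2-SVP in the gas phase of the hydroxy member lies 5.2 kcal/mol below that of the hydrogen member.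

Now you can turn to the two transition states. Charges are IAO charges and bond orders are Wiberg bond orders in the IAO basis, at B3LYP-D3(BJ)/def2-SVP. The transition state is late in both members. Take the two bonds at O7, where the group was changed. At the transition state of the hydrogen member, O7-N8 is less advanced than C5-O7, and at the transition state of the hydroxy member, C5-O7 is further along than O7-N8. What about N1-N8, one bond away from O7? N1-N8 and C5-O7 are about equally far along at the transition state of the hydrogen member, and at the transition state of the hydroxy member, N1-N8 and C5-O7 are about equally far along.

And the atom that bears the change? The charge on O7 at the transition state of the hydroxy member, -0.32 e, is more positive than that at the transition state of the hydrogen member, -0.61 e. Across the ring, the calculation places -0.27 e on N1 at the transition state of the hydrogen member beside -0.25 e on N1 at the transition state of the hydroxy member. The two members are about the same in the mean share of their change in bond order that the three forming and breaking bonds have made, the charge on N8, the charge on C5 and the synchronicity, all at the transition state.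

Where does the step end? The reaction energy in electronic energy between the minima at the two ends of the path at ωB97M-V/def2-TZVP//B3LYP-D3(BJ)/def2-SVP in the gas phase for the hydroxy member, 30.1 kcal/mol, is higher than that for the hydrogen member, 21.0 kcal/mol.

Finally, what of the level used for the geometries? There the calculation has a 63.5 kcal/mol barrier in electronic energy above the minimum at the reactant end of the path at B3LYP-D3(BJ)/def2-SVP in the gas phase for the hydrogen member. Beside it stands a 55.4 kcal/mol barrier in electronic energy above the minimum at the reactant end of the path at B3LYP-D3(BJ)/def2-SVP in the gas phase for the hydroxy member.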